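`c1cc([C:1]([CH:3]=[C:10]=[O:5])=[O:2])co1.C1C[C:4](=[O:6])C1`

What changes in this ring closure if the group on C1 is a 3-furyl ring in place of a trifluoromethyl group?

Let us read the drawings. The 3-furyl member runs `c1cc([C:1]([CH:3]=[C:10]=[O:5])=[O:2])co1.C1C[C:4](=[O:6])C1>>c1cc([C:1]2=[CH:3][C:10](=[O:5])[O:6][C:4]3(CCC3)[O:2]2)co1`, and the trifluoromethyl member runs `FC(F)(F)[C:1]([CH:3]=[C:10]=[O:5])=[O:2].C1C[C:4](=[O:6])C1>>FC(F)(F)[C:1]1=[CH:3][C:10](=[O:5])[O:6][C:4]2(CCC2)[O:2]1`. Both take the four-membered ketone `O=C1CCC1` as partner. In each, C1 carries the varied group and the carbonyl oxygen O2, C3 is the carbon with one hydrogen, and C10 is doubly bonded to both C3 and O5.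

Two bonds form: O2-C4 and C10-O6. C1-C3 rises to a double bond, while O2-C1, C3-C10 and C4-O6 each drop to a single bond. The product `[O:5]=[C:10]1[CH:3]=[C:1](c2ccoc2)[O:2][C:4]2(CCC2)[O:6]1` has a new six-membered ring. Its ring atoms are O2, C1, C3, C10, O6 and C4.

The varied group sits on C1, an atom that forms no new bond itself. Its neighbour O2 does form one, and C10 stands two bonds away from C1.

That leaves some questions open. How high is the barrier in each member? How long is each new bond at the transition state, and what charge sits on the oxygens?

Barriers come first. Energies are given in electronic energy at ωB97M-V/def2-TZVP//B3LYP-D3(BJ)/def2-SVP in the gas phase, unless something else is named, and a barrier is counted from the separated molecules. In the calculation, going from the trifluoromethyl member to the 3-furyl member raises the barrier in electronic energy above the separated molecules at ωB97M-V/def2-TZVP//B3LYP-D3(BJ)/def2-SVP in the gas phase by 1.9 kcal/mol, from 0.5 kcal/mol to 2.4 kcal/mol.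

Now to the transition states. Bond orders are Wiberg bond orders in the IAO basis and charges are IAO charges, at B3LYP-D3(BJ)/def2-SVP. The transition state is early in both members.

Start at the new bond beside the group, O2-C4. The two members are about the same in the O2-C4 distance, the charge on C10 and the charge on C4, all at the transition state.

Then comes the new bond further off. For C10-O6, C10-O6 at the transition state of the 3-furyl member, 1.94 Å, is longer than that bond at the transition state of the trifluoromethyl member, 1.84 Å.

Each member also lets us set its two new bonds side by side. C10-O6 at the transition state of the 3-furyl member, 1.94 Å, is shorter than O2-C4, 2.25 Å. O2-C4 at the transition state of the trifluoromethyl member, 2.27 Å, is longer than C10-O6, 1.84 Å, and at the transition state of the trifluoromethyl member, C10-O6 is further along than O2-C4.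

What about the two oxygens that take on new partners? The charge on O2 at the transition state of the 3-furyl member, -0.49 e, is more negative than that at the transition state of the trifluoromethyl member, -0.45 e. At the ketone's oxygen, the charge on O6 at the transition state of the 3-furyl member, -0.36 e, is more negative than that at the transition state of the trifluoromethyl member, -0.33 e.

Where does the step end? On the product side, the reaction energy in electronic energy between the separate, relaxed molecules of the two sides at ωB97M-V/def2-TZVP//B3LYP-D3(BJ)/def2-SVP in the gas phase for the trifluoromethyl member, -29.1 kcal/mol, and that for the 3-furyl member, -29.6 kcal/mol, are about the same.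

Which distance at the transition state goes with the barrier in this pair?

In this pair the lower barrier in electronic energy above the separated molecules at ωB97M-V/def2-TZVP//B3LYP-D3(BJ)/def2-SVP in the gas phase goes with the shorter C10-O6 distance at the transition state.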